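A: Begin at the reactant end, where every bond is still as drawn. The molecule is `C[N:3](C)[CH2:1][N:2]=[C:9]=O`. N3 carries two methyl groups and is joined to the methylene carbon C1. C1 is joined to N2, and N2 is doubly bonded to C9, which also holds a doubly bonded oxygen.

B: And the product?

A: `C[N:3](C)[C:9](=O)[N:2]=[CH2:1]`. The dimethylamino nitrogen now stands on the carbonyl carbon. N3-C9 forms, and C1-N3 breaks. In the drawings N2-C9 drops to a single bond, and C1-N2 rises to a double bond.

B: So the amino group moves from one neighbour of N2 to the other. Which atoms take part?

A: C1, N2, C9 and N3. They are linked in a chain in the reactant, so the new bond closes a ring of four atoms at the transition state.

B: Then I have three questions. How high is the climb? Where on the path does its top lie? And where do the two sigma bonds stand at the points we can inspect?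

A: Two conventions come before any value. On the electronic quantities, the charges are IAO charges and the bond orders are of Wiberg's kind, in the IAO basis. On the other matter, energies are given in electronic energy at B3LYP-D3(BJ)/def2-SVP in the gas phase, unless something else is named, and a barrier is counted from the minimum at the reactant end of the path.

B: Good. Take a point on the way up, and look at the distance between N3 and C9 beside the bond that N3 still has to C1.

A: The calculation gives that at 25% of the stretch of the path in which the bonds change the electronic energy at B3LYP-D3(BJ)/def2-SVP in the gas phase is 32.8 kcal/mol above the minimum at the reactant end of the path, with N3-C9 at 1.67 Å (bond order 0.59), C1-N3 at 1.61 Å (0.87).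

B: For each of the two bonds, where does its own change reach the midpoint?

A: By the calculation, N3-C9 is half changed at 28% of the stretch of the path in which the bonds change, and C1-N3 is half changed at 41% of that stretch.

B: I will leave these two statements as they are. Now the top of the climb. Where is it?

A: The calculation finds that the transition state comes at 44% of that stretch. As a verdict on its character, judged by how far the bond changes have come, the transition state is late.

B: What do the ring atoms look like there?

A: The calculation finds that at 44% of the stretch of the path in which the bonds change the electronic energy at B3LYP-D3(BJ)/def2-SVP in the gas phase is 47.2 kcal/mol above the minimum at the reactant end of the path, with N3-C9 at 1.56 Å (bond order 0.80), C1-N3 at 2.02 Å (0.47).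

B: That is also the answer to my question on the height?

A: Yes. The calculation gives a barrier of 47.2 kcal/mol in electronic energy above the minimum at the reactant end of the path at B3LYP-D3(BJ)/def2-SVP in the gas phase. On the same geometries the second method yields a barrier of 46.5 kcal/mol in electronic energy above the minimum at the reactant end of the path at ωB97M-V/def2-TZVP//B3LYP-D3(BJ)/def2-SVP in the gas phase.

B: Is there any resting place on the way, with N3 held by both carbons?

A: On that the calculation says that the path runs in one stage.

B: Then go on to the far end of the stretch. There I want to see what separates N3 from C1, what the amide bond has become, and where the energy stands.

A: The calculation finds that at 100% of the stretch of the path in which the bonds change the electronic energy at B3LYP-D3(BJ)/def2-SVP in the gas phase is 14.5 kcal/mol above the minimum at the reactant end of the path, with N3-C9 at 1.41 Å (bond order 1.06), C1-N3 at 2.75 Å (0.02).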